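Start with what hangs on the reacting atoms in `C[CH:7]=[C:3]=O.CC(F)=[C:9]=[O:1]>>C/C(F)=[C:9]1/[C@H:7](C)[C:3](=O)[O:1]1`. C7 carries a methyl group and a hydrogen, and its neighbour C3 is the central carbon of the first ketene, with a terminal oxygen. C9 is the central carbon of the second ketene and holds O1. The carbon next to C9 bears a methyl group and a fluorine. C7-C9 and C3-O1 are the new bonds. C7-C3 drops to a single bond, and so does C9-O1. The product is drawn with a four-membered ring and a carbon-carbon double bond outside it.

The step drawn here, read from left to right, is a [2+2] cycloaddition of two ketenes to a 4-alkylidene beta-lactone (the diketene type).

The methyl group on C7 and the two groups next to C9 should add cost as the new carbon-carbon bond forms. The forecaster thought the fluorine would make C9 a better acceptor and offset some of that cost. It expected the barrier to be somewhat elevated by the substituents on the forming bond. The forecaster reasoned that trading two cumulated double-bond systems for an ester carbonyl, an alkene and two new single bonds should pay clearly. It expected the four-membered ring and the groups around it to reduce that gain.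

Now for the numbers. In what follows, unless something else is named, an energy here is an electronic energy at ωB97M-V/def2-TZVP on geometries from B3LYP-D3(BJ)/def2-SVP in the gas phase, and a barrier is counted from the separated molecules.

For this step the calculation gives a barrier in electronic energy above the separated molecules at ωB97M-V/def2-TZVP//B3LYP-D3(BJ)/def2-SVP in the gas phase that comes to 6.3 kcal/mol. The blind forecast of 27.0 kcal/mol for the barrier in electronic energy above the separated molecules at ωB97M-V/def2-TZVP//B3LYP-D3(BJ)/def2-SVP in the gas phase lies 20.7 kcal/mol over the calculated value.

The next rung is a barrier in electronic energy with zero-point energy above the separated molecules at ωB97M-V/def2-TZVP//B3LYP-D3(BJ)/def2-SVP in the gas phase that comes to 8.0 kcal/mol. The enthalpy of activation is the heat content of the saddle point minus that of the starting molecules, vibrations and thermal terms included. For that quantity the calculation has a barrier in enthalpy above the separated molecules at ωB97M-V/def2-TZVP//B3LYP-D3(BJ)/def2-SVP in the gas phase that comes to 7.0 kcal/mol.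

Another rung brings a barrier in free energy (harmonic, 1 atm) above the separated molecules at ωB97M-V/def2-TZVP//B3LYP-D3(BJ)/def2-SVP in the gas phase that comes to 21.1 kcal/mol. Changing the treatment of the low modes gives a barrier in free energy (low modes after Grimme, 1 atm) above the separated molecules at ωB97M-V/def2-TZVP//B3LYP-D3(BJ)/def2-SVP in the gas phase that comes to 21.3 kcal/mol. The standard state is the last setting, with a barrier in free energy (harmonic, 1 M) above the separated molecules at ωB97M-V/def2-TZVP//B3LYP-D3(BJ)/def2-SVP in the gas phase that comes to 19.3 kcal/mol and a barrier in free energy (low modes after Grimme, 1 M) above the separated molecules at ωB97M-V/def2-TZVP//B3LYP-D3(BJ)/def2-SVP in the gas phase that comes to 19.4 kcal/mol on the two treatments.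

All of these climbs began with the two molecules apart. The other starting point is the pair lying together at the reactant end of the path. From there the calculation has a barrier in electronic energy above the complex of the two partners at ωB97M-V/def2-TZVP//B3LYP-D3(BJ)/def2-SVP in the gas phase that comes to 9.3 kcal/mol. The same start also yields a barrier in free energy (harmonic, 1 atm) above the complex of the two partners at ωB97M-V/def2-TZVP//B3LYP-D3(BJ)/def2-SVP in the gas phase that comes to 13.6 kcal/mol. Counted from the complex of the two partners the barrier in electronic energy at B3LYP-D3(BJ)/def2-SVP in the gas phase is 5.8 kcal/mol higher than counted from the separated molecules. One caution: in a basis of this size each partner borrows the other's basis functions once the two are close, which lowers the complex and the transition state by a few kcal/mol against the separated molecules (basis-set superposition).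

Last, where the step leads. The path ends at the drawn product with a reaction energy in electronic energy between the minima at the two ends of the path at ωB97M-V/def2-TZVP//B3LYP-D3(BJ)/def2-SVP in the gas phase that comes to -41.3 kcal/mol. The span between those two ends also stands as a reaction energy in electronic energy between the minima at the two ends of the path at B3LYP-D3(BJ)/def2-SVP in the gas phase that comes to -38.3 kcal/mol. One more pair of end points remains. For that pair the calculation has a reaction energy in electronic energy between the separate, relaxed molecules of the two sides at ωB97M-V/def2-TZVP//B3LYP-D3(BJ)/def2-SVP in the gas phase that comes to -44.3 kcal/mol. The blind forecast of -20.0 kcal/mol for the reaction energy in electronic energy between the separate, relaxed molecules of the two sides at ωB97M-V/def2-TZVP//B3LYP-D3(BJ)/def2-SVP in the gas phase lies 24.3 kcal/mol over the calculated value.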